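`c1c[cH:10][c:2](C2CC2)[cH:1][c:5]1[O:7][CH2:4][CH:6]=[CH2:11]`

Before any number, what do the two drawings show? In both molecules O7 joins the ring carbon C5 to an allyl chain running C4, C6, C11. The one group that differs stands on C2: a cyclopropyl group in `[CH2:11]=[CH:6][CH2:4][O:7][c:5]1cc[cH:10][c:2](C2CC2)[cH:1]1` and a difluoromethyl group in `[CH2:11]=[CH:6][CH2:4][O:7][c:5]1cc[cH:10][c:2](C(F)F)[cH:1]1`. C2 is a neighbour of C1, the ring carbon that takes up the allyl end. C1-C11 forms and O7-C4 breaks. C6-C11 drops to a single bond, and C1-C5 and C1-C2 end up single as the ring loses its aromaticity; C4-C6 and C5-O7 rise to double bonds, and so does C10-C2, so the changed group ends up on an alkene carbon. The transition state is a boat, with six of the labelled atoms in its ring.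

What should a change at C2 do to this step? The forecaster reasoned that C1 attacks C11 as the nucleophilic end and that electron density on the ring should help. The forecaster judged the cyclopropyl group a donor that would enrich C1. It expected the difluoromethyl group to pull density out of the ring and leave C1 a poorer nucleophile. The forecaster expected the cyclopropyl member to have the lower barrier and guessed the size of the gap.

Barriers are counted from the reactant at its lowest located minimum; unless something else is named they are given in electronic energy, in the gas phase, at ωB97M-V/def2-TZVP//B3LYP-D3(BJ)/def2-SVP. The blind forecast that the cyclopropyl member would have the lower barrier does not hold: the barrier in electronic energy above the reactant at its lowest located minimum at ωB97M-V/def2-TZVP//B3LYP-D3(BJ)/def2-SVP in the gas phase for the difluoromethyl member, 43.4 kcal/mol, is lower than that for the cyclopropyl member, 44.5 kcal/mol. On the size of the gap, the blind forecast of 1.5 kcal/mol for the gap by which the cyclopropyl member would lie below the other, both barriers taken in electronic energy above the reactant at its lowest located minimum at ωB97M-V/def2-TZVP//B3LYP-D3(BJ)/def2-SVP in the gas phase, came out 2.6 kcal/mol too large. Put as a plain difference between the two members, the barrier in electronic energy above the reactant at its lowest located minimum at ωB97M-V/def2-TZVP//B3LYP-D3(BJ)/def2-SVP in the gas phase of the difluoromethyl member lies 1.1 kcal/mol below that of the cyclopropyl member.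

The saddle points themselves come next: how far has each forming or breaking bond come in each member? Bond orders are Wiberg bond orders in the IAO basis, at B3LYP-D3(BJ)/def2-SVP. Start at C1, the neighbour of the changed group, then take O7-C4. The two members are about the same in the mean share of their change in bond order that the two forming and breaking bonds have made, the share of its change in bond order that C1-C11 has made, the share of its change in bond order that O7-C4 has made and the synchronicity, all at the transition state. And within each member, which of the two bonds has moved on? O7-C4 is further along than C1-C11 at the transition state of the cyclopropyl member, and at the transition state of the difluoromethyl member, C1-C11 is less advanced than O7-C4.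

Where on the path does each saddle point stand? The transition state is central in both members. Where does the step end? The reaction energy in electronic energy between the separate, relaxed molecules of the two sides at ωB97M-V/def2-TZVP//B3LYP-D3(BJ)/def2-SVP in the gas phase for the cyclopropyl member, 9.6 kcal/mol, and that for the difluoromethyl member, 8.6 kcal/mol, are about the same.

How far does the difference in barrier hang on the method? The barrier in electronic energy above the reactant at its lowest located minimum at B3LYP-D3(BJ)/def2-SVP in the gas phase for the cyclopropyl member, 37.4 kcal/mol, is higher than that for the difluoromethyl member, 36.0 kcal/mol.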